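`CC1N[C:7](C)(C)[C:9]1=O.[OH2:6]`

The labels C7, C9 and O6 mark the non-hydrogen atoms whose bonds are made and broken in `CC1N[C:7](C)(C)[C:9]1=O.[OH2:6]>>CC(N[CH:7](C)C)[C:9](=O)[OH:6]`; H6 is the hydrogen that moves from O6. In this step, as in every member of its class, a carbon-hydrogen bond forms, a carbon-oxygen bond forms, a carbon-carbon bond breaks and a hydrogen-oxygen bond breaks; the members are steps that start from two molecules, all from a public data set and recomputed here. The class takes in which changing bonds share an atom and leaves out all else in a structure; in size the members go up to 10 non-hydrogen atoms.

The ketone is a saturated four-membered ring of three carbons and one nitrogen. Its nitrogen carries a hydrogen and links two ring carbons: one bears a methyl group and a hydrogen, and the other is C7, which bears two methyl groups. C9 is the carbonyl carbon, bonded to C7 on one side and to the methyl-bearing ring carbon on the other. The partner is a single water molecule, in which O6 bears H6 and a second hydrogen. C7-C9 is a bond of the ring; it breaks, and the ring opens. O6-H6 breaks in the water molecule. C9-O6 forms at the carbonyl carbon, and C7-H6 forms at the carbon with the two methyl groups. At the saddle point C7, C9, O6 and H6 form a ring of four atoms. The product is an open-chain amino acid: C9 is now a carboxylic acid carbon bearing a hydroxyl group, and C7 is the methine carbon of an isopropyl group on the nitrogen.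

In this class two molecules meet at the saddle point; its barriers here are measured from the separated molecules, at B3LYP-D3(BJ)/def2-SVP, on that level's own geometries and harmonic frequencies, each gas ideal at 1 atm, 298.15 K. A free energy of activation holds more than the electronic barrier: the changes in zero-point energy and thermal enthalpy, and the entropy change times minus the temperature. This step's barrier goes from 46.9 kcal/mol in electronic energy to 56.4 kcal/mol in free energy: by +9.5 kcal/mol. Taken alone the entropy term amounts to +11.5 kcal/mol; joining two freely moving molecules into one unit at the saddle point trades translation and rotation for vibration. Among 66 steps of this class the correction runs from +6.5 kcal/mol to +9.8 kcal/mol in four cases of five, with +7.8 kcal/mol as its median; the step told here lies inside that range. With only the electronic barrier of a further step in hand: add 7.8 kcal/mol, keep 2.0 kcal/mol as margin; at least four of five counted steps lay inside. Checked on this step itself: 54.7 kcal/mol from the rule, 56.4 kcal/mol from the calculation, a distance of 1.7 kcal/mol, inside the margin. This step's electronic barrier is better taken from ωB97M-V/def2-TZVP, which on the same geometries gives 56.5 kcal/mol.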